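`COc1ccc([C:6]#[N+:9][CH2-:2])cc1.N#CC[CH:7]=[CH2:5]`

Two bonds have to be made and none is broken: C6-C7 forms between the two molecules, C2-C5 forms between them as well, and in the same step C7-C5 drops to a single bond. With labels on the reacting atoms, the reaction is `COc1ccc([C:6]#[N+:9][CH2-:2])cc1.N#CC[CH:7]=[CH2:5]>>COc1ccc([C:6]2=[N:9][CH2:2][CH2:5][C@@H:7]2CC#N)cc1`. The first molecule, `COc1ccc([C:6]#[N+:9][CH2-:2])cc1`, holds a chain of three reacting atoms with formal charges. C6 is triple-bonded to N9, N9 bears a positive charge, and N9 is singly bonded to C2, a methylene carbon with a negative charge. C6 carries a benzene ring, and that ring has a methoxy group para to C6. The second molecule, `N#CC[CH:7]=[CH2:5]`, has a terminal carbon-carbon double bond between C7 and C5. C5 is the methylene end, with two hydrogens. C7 carries one hydrogen and a cyanomethyl group, a methylene carbon joined to a cyano group. Every atom of the two molecules ends up in the product, `COc1ccc([C:6]2=[N:9][CH2:2][CH2:5][C@@H:7]2CC#N)cc1`, and no fragment is lost. Its five-membered ring consists of C6, N9, C2, C5 and C7: four carbons and one nitrogen. In this ring, C6 and N9 are joined by a double bond, and N9 is singly bonded to C2. The formal charges of the first molecule are gone. C2 and C5 are neighbouring methylene carbons of the ring. The benzene ring stays on C6, with its methoxy group still para to C6. The cyanomethyl group stays on C7, which is a stereocentre as drawn and carries one hydrogen. The two substituents therefore stand on neighbouring ring atoms. The cyano group and the methoxy group are drawn the same in the product as in the starting molecules. 36 reactions that we have computed ourselves make up a card of this reaction's class: each, as drawn, a 1,3-dipolar cycloaddition of a nitrile ylide to an alkene, each with a path that joins its two ends; all of them are computed here along the path that bonds the substituted carbon of the alkene to the nitrile carbon of the dipole, and pair a nitrile ylide with a 1,1-disubstituted alkene or a monosubstituted alkene. At ωB97M-V/def2-TZVP//B3LYP-D3(BJ)/def2-SVP in the gas phase, all energies are electronic; a barrier counts from the separated molecules. From 0.2 kcal/mol to 10.2 kcal/mol run the middle eight tenths of the card's barriers; the median of all is 4.7 kcal/mol. How far such an estimate carries, the members show: left out in turn and given the median of the others, they are missed by 3.7 kcal/mol on the mean; for 22% of them the estimate lies within two kcal/mol. Made without this reaction, the estimate is 4.9 kcal/mol. The barrier from the calculation itself is 3.4 kcal/mol. Among the card's barriers this one lies inside the span that holds eight of ten. At 1.5 kcal/mol too high, the estimate's miss is smaller than the card's mean error of 3.7 kcal/mol. At the saddle point, for C6-C7 eight of ten of the card's reactions have 2.39 Å to 2.56 Å, the card estimates 2.48 Å, and the calculation gives 2.42 Å; for C2-C5 eight of ten of the card's reactions have 2.36 Å to 2.51 Å, the card estimates 2.44 Å, and the calculation gives 2.47 Å. By how far its bonds have changed, this is an early transition state.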